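How high is the barrier of the step `C/[C:4](N)=[N:7]\[C@H:1](N)[N:8](C)C>>C[C@@:4](N)(/[N:7]=[CH:1]/N)[N:8](C)C`, and by how much does that number differ between the levels of theory at hand? The bonds change in a ring of four atoms at the saddle point: C1, N7, C4 and N8. In the reactant, N8 with its two methyl groups is bonded to C1, which also carries an amino group and one hydrogen, while C4 carries a methyl group and an amino group and is double-bonded to N7. In the product, N8 stands on C4. N8-C4 forms and C1-N8 breaks in the same step. C4-N7 drops to a single bond and C1-N7 rises to a double bond. So the dimethylamino group passes from C1 to C4, across N7, and C4 ends with four single bonds.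

What does this step cost at the level of the geometry? What do the other levels give for the same saddle point, and what do they give for the reaction energy? The saddle point and the minima on both sides were optimised at B3LYP-D3(BJ)/def2-SVP, and every other level here is a single point on those structures. The level is B3LYP-D3(BJ)/def2-SVP in the gas phase and the energies are given in electronic energy, unless something else is named; a barrier is counted from the minimum at the reactant end of the path. For the step as drawn, the calculation gives a 44.9 kcal/mol barrier in electronic energy above the minimum at the reactant end of the path at B3LYP-D3(BJ)/def2-SVP in the gas phase. Between its two ends the step has a reaction energy in electronic energy between the minima at the two ends of the path at B3LYP-D3(BJ)/def2-SVP in the gas phase that comes to 3.6 kcal/mol.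

Two single points remain. One of them gives a 52.3 kcal/mol barrier in electronic energy above the minimum at the reactant end of the path at M06-2X/def2-TZVP//B3LYP-D3(BJ)/def2-SVP in the gas phase. For the two ends of the step it has a reaction energy in electronic energy between the minima at the two ends of the path at M06-2X/def2-TZVP//B3LYP-D3(BJ)/def2-SVP in the gas phase that comes to 2.8 kcal/mol. Set against B3LYP-D3(BJ)/def2-SVP, M06-2X/def2-TZVP//B3LYP-D3(BJ)/def2-SVP raises the barrier, counted from the minimum at the reactant end of the path, by 7.3 kcal/mol, both in electronic energy in the gas phase.

On the same structures, the other single point gives a 51.2 kcal/mol barrier in electronic energy above the minimum at the reactant end of the path at ωB97M-V/def2-TZVP//B3LYP-D3(BJ)/def2-SVP in the gas phase. Its two ends are separated by a reaction energy in electronic energy between the minima at the two ends of the path at ωB97M-V/def2-TZVP//B3LYP-D3(BJ)/def2-SVP in the gas phase that comes to 2.8 kcal/mol. Set against B3LYP-D3(BJ)/def2-SVP, ωB97M-V/def2-TZVP//B3LYP-D3(BJ)/def2-SVP raises the barrier, counted from the minimum at the reactant end of the path, by 6.3 kcal/mol, both in electronic energy in the gas phase.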